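A: Look at the drawing. `N#C[C:3]1=[C:10](C(F)F)[O:6][C:1](=[O:7])[C:2]1=[O:8]` is a five-membered ring of C1, C2, C3, C10 and O6. C1 carries O7 and C2 carries O8 as carbonyl oxygens, C3 carries the cyano group and C10 the difluoromethyl group.

B: And the other member?

A: `CCC[C:10]1=[C:3](C#N)[C:2](=[O:8])[C:1](=[O:7])[O:6]1` is the same ring with a propyl group on C10.

B: What happens to that ring?

A: For the difluoromethyl member the step is `N#C[C:3]1=[C:10](C(F)F)[O:6][C:1](=[O:7])[C:2]1=[O:8]>>N#C[C:3]([C:10](C(F)F)=[O:6])=[C:2]=[O:8].[C-:1]#[O+:7]`. O6-C1 breaks and C1-C2 breaks, and C1 leaves with O7 as carbon monoxide. What stays behind is `N#C[C:3](=[C:2]=[O:8])[C:10](=[O:6])C(F)F`, a ketene. O6-C10 rises to a double bond, C2-C3 rises to a double bond, C1-O7 rises to a triple bond and C3-C10 drops to a single bond.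

B: Where does the varied group sit relative to the reacting atoms?

A: On C10, one atom away from O6, the end of a breaking bond. C10 itself keeps all its neighbours.

B: What would one expect from the structures alone?

A: The forecaster reasoned that the barrier would depend on how easily O6 gives up C1 and turns into a carbonyl oxygen on C10. It reasoned that C10 would carry partial positive charge in the transition state. The forecaster thought that the propyl group would support this developing ketone carbon. It expected the difluoromethyl group to pull electron density from C10 and to make O6 less willing to release C1. The forecaster expected the propyl member to have the lower barrier, and it guessed the size of the gap.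

B: Now the barriers.

A: Unless something else is named, an energy here is an electronic energy at ωB97M-V/def2-TZVP on geometries from B3LYP-D3(BJ)/def2-SVP in the gas phase and a barrier is counted from the minimum at the reactant end of the path. The blind forecast that the propyl member would have the lower barrier does not hold: the barrier in electronic energy above the minimum at the reactant end of the path at ωB97M-V/def2-TZVP//B3LYP-D3(BJ)/def2-SVP in the gas phase for the difluoromethyl member, 23.5 kcal/mol, is lower than that for the propyl member, 26.6 kcal/mol.

B: And the size of the gap?

A: The blind forecast of 2.5 kcal/mol for the gap by which the propyl member would lie below the other, both barriers taken in electronic energy above the minimum at the reactant end of the path at ωB97M-V/def2-TZVP//B3LYP-D3(BJ)/def2-SVP in the gas phase, came out 5.6 kcal/mol too large. In the calculation, the barrier in electronic energy above the minimum at the reactant end of the path at ωB97M-V/def2-TZVP//B3LYP-D3(BJ)/def2-SVP in the gas phase of the difluoromethyl member lies 3.1 kcal/mol below that of the propyl member.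

B: What does each transition state look like? Start at O6, beside the varied group.

A: In the optimised structures, O6-C1 at the transition state of the propyl member, 2.18 Å, and that bond at the transition state of the difluoromethyl member, 2.17 Å, are about the same.

B: And C1-C2?

A: The calculation finds that C1-C2 at the transition state of the propyl member, 2.18 Å, is longer than that bond at the transition state of the difluoromethyl member, 2.07 Å.

B: How far have the two breaking bonds come in each member?

A: By bond order is meant the Wiberg bond order in the IAO basis, at B3LYP-D3(BJ)/def2-SVP. On average the two breaking bonds stand at 75% of their change in bond order at the transition state of the propyl member, and on average the two breaking bonds stand at 70% of their change in bond order at the transition state of the difluoromethyl member.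

B: Do the two bonds change evenly?

A: The synchronicity at the transition state of the propyl member, 0.91, is larger than that at the transition state of the difluoromethyl member, 0.84.

B: And inside the difluoromethyl member?

A: At the transition state of the difluoromethyl member, O6-C1 is further along than C1-C2.

B: Where on the path does the saddle point stand?

A: The transition state is late in both members.

B: Where does the step end?

A: Computed, the reaction energy in electronic energy between the minima at the two ends of the path at ωB97M-V/def2-TZVP//B3LYP-D3(BJ)/def2-SVP in the gas phase for the difluoromethyl member, 8.5 kcal/mol, is lower than that for the propyl member, 13.2 kcal/mol.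

B: And the C1-C2 distance at the transition state beside the barrier?

A: In this pair the lower barrier in electronic energy above the minimum at the reactant end of the path at ωB97M-V/def2-TZVP//B3LYP-D3(BJ)/def2-SVP in the gas phase goes with the shorter C1-C2 distance at the transition state.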